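`C[C@H:4]1[C:9](=[O:5])[CH2:7][CH:1]=[C:2]1c1ccccc1`

The bonds that have to be broken are C4-C9 and C7-C9, both at the ketone carbon C9, and the reaction as drawn is `C[C@H:4]1[C:9](=[O:5])[CH2:7][CH:1]=[C:2]1c1ccccc1>>C/[CH:4]=[C:2](\c1ccccc1)[CH:1]=[CH2:7].[C-:9]#[O+:5]`. The step drawn here, read from left to right, is a cheletropic loss of carbon monoxide from a cyclic ketone to a diene. The reactant `C[C@H:4]1[C:9](=[O:5])[CH2:7][CH:1]=[C:2]1c1ccccc1` is a five-membered ring of C4, C9, C7, C1 and C2, in which C9 carries the carbonyl oxygen O5 and C2-C1 is the ring double bond. C7 is a methylene group between C9 and C1. C4 is a stereocentre bearing a hydrogen and a methyl group, and it links C9 to C2. C2 bears a phenyl group, and C1 bears one hydrogen. With those two bonds gone, C9 departs with O5 as carbon monoxide, `[C-:9]#[O+:5]`, where C9-O5 is drawn as a triple bond with a formal negative charge on C9 and a formal positive charge on O5. The other product is the open-chain diene `[CH2:7]=[CH:1]/[C:2](=[CH:4]/C)c1ccccc1`: C4-C2 rises to a double bond, C1-C7 rises to a double bond and C2-C1 drops to a single bond. C7 is now a methylene end, and the methyl and phenyl groups are drawn on the same side of the C4-C2 double bond. Measured from the reactant at its lowest located minimum, the two barriers share one level, B3LYP-D3(BJ)/def2-SVP, which also gave geometries and harmonic frequencies; the gas counts as ideal, 1 atm, 298.15 K; in this class one molecule passes through the saddle point. To the electronic barrier are added the changes in zero-point energy and thermal enthalpy and the entropy term, which is minus the temperature times the change in entropy. -3.0 kcal/mol: that is the correction of this step, whose barrier is 53.7 kcal/mol in electronic energy and 50.7 kcal/mol in free energy. One molecule keeps its translation and nearly all its rotation: the entropy term alone comes to -0.8 kcal/mol. In the 386 steps counted for this class the median correction is -3.0 kcal/mol, four in five from -3.6 kcal/mol to -2.4 kcal/mol; this step's correction lies inside that range. An estimate for a further step of the class: its electronic barrier with 3.0 kcal/mol taken off, give or take 0.6 kcal/mol; at least four counted steps in five bear that out. Here: 50.7 kcal/mol with the median correction, 50.7 kcal/mol by the calculation: 0.0 kcal/mol apart, inside the margin.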